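`CC(C)(C)c1cn[nH:7][c:1](=[O:9])c1.[OH2:6]`

How high is the barrier of this step, when one saddle point can be quoted with so many numbers?

Let us begin with the structures. The ring has six atoms, two of them neighbouring nitrogens. N7 carries H7, and its ring neighbour C1 carries O9 as a carbonyl oxygen. On its other side C1 is bonded to a ring carbon with one hydrogen, and the ring carbon beyond that one carries the tert-butyl group. The partner is one water molecule, whose oxygen O6 holds H6. The step as drawn is `CC(C)(C)c1cn[nH:7][c:1](=[O:9])c1.[OH2:6]>>CC(C)(C)c1cn[n:7][c:1]([OH:9])c1.[OH2:6]`. Reading across the arrow, H7-N7 breaks and H7-O6 forms, while O6-H6 breaks and O9-H6 forms. C1-O9 drops to a single bond. As drawn, from left to right, this step is a tautomerisation by a 1,3-proton shift over one relay molecule.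

Now your question can be split into three. What height belongs to the bare electronic energy? Where does the saddle point stand in each further kind of energy? How much depends on the point from which the count starts?

Unless something else is named, an energy here is an electronic energy at ωB97M-V/def2-TZVP on geometries from B3LYP-D3(BJ)/ma-def2-SVP (with p functions on hydrogen) in a conductor-like polarizable continuum model of water, and a barrier is counted from the separated molecules; the geometries were optimised in that medium too. The calculation gives the step a barrier of 14.9 kcal/mol in electronic energy above the separated molecules at ωB97M-V/def2-TZVP//B3LYP-D3(BJ)/ma-def2-SVP (with p functions on hydrogen) in a conductor-like polarizable continuum model of water.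

Take the kinds of energy one at a time. The zero-point correction brings us to a barrier of 12.4 kcal/mol in electronic energy with zero-point energy above the separated molecules at ωB97M-V/def2-TZVP//B3LYP-D3(BJ)/ma-def2-SVP (with p functions on hydrogen) in a conductor-like polarizable continuum model of water. The next rung is a barrier of 11.1 kcal/mol in enthalpy above the separated molecules at ωB97M-V/def2-TZVP//B3LYP-D3(BJ)/ma-def2-SVP (with p functions on hydrogen) in a conductor-like polarizable continuum model of water. Then comes a barrier of 22.0 kcal/mol in free energy (harmonic, 1 atm) above the separated molecules at ωB97M-V/def2-TZVP//B3LYP-D3(BJ)/ma-def2-SVP (with p functions on hydrogen) in a conductor-like polarizable continuum model of water.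

The treatment of low modes after Grimme places the entropy of each vibration between that of a harmonic oscillator and that of a free rotor, closer to the rotor the softer the vibration, and it leaves zero-point energy and enthalpy harmonic. With it the saddle point stands at a barrier of 22.3 kcal/mol in free energy (low modes after Grimme, 1 atm) above the separated molecules at ωB97M-V/def2-TZVP//B3LYP-D3(BJ)/ma-def2-SVP (with p functions on hydrogen) in a conductor-like polarizable continuum model of water.

The standard state is the last choice on this ladder. The harmonic treatment then has a barrier of 20.1 kcal/mol in free energy (harmonic, 1 M) above the separated molecules at ωB97M-V/def2-TZVP//B3LYP-D3(BJ)/ma-def2-SVP (with p functions on hydrogen) in a conductor-like polarizable continuum model of water. The low-mode treatment has a barrier of 20.4 kcal/mol in free energy (low modes after Grimme, 1 M) above the separated molecules at ωB97M-V/def2-TZVP//B3LYP-D3(BJ)/ma-def2-SVP (with p functions on hydrogen) in a conductor-like polarizable continuum model of water.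

What about the starting point? The two partners also form a complex, and the count can start there. From that zero the calculation has a barrier of 18.8 kcal/mol in electronic energy above the complex of the two partners at ωB97M-V/def2-TZVP//B3LYP-D3(BJ)/ma-def2-SVP (with p functions on hydrogen) in a conductor-like polarizable continuum model of water. Beside it stands a barrier of 15.6 kcal/mol in free energy (low modes after Grimme, 1 atm) above the complex of the two partners at ωB97M-V/def2-TZVP//B3LYP-D3(BJ)/ma-def2-SVP (with p functions on hydrogen) in a conductor-like polarizable continuum model of water. Counted from the complex of the two partners the barrier in electronic energy at B3LYP-D3(BJ)/ma-def2-SVP (with p functions on hydrogen) in a conductor-like polarizable continuum model of water is 4.3 kcal/mol higher than counted from the separated molecules. One caution: in a basis of this size each partner borrows the other's basis functions once the two are close, which lowers the complex and the transition state by a few kcal/mol against the separated molecules (basis-set superposition).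

Where does the step lead? The step has a reaction energy in electronic energy between the minima at the two ends of the path at ωB97M-V/def2-TZVP//B3LYP-D3(BJ)/ma-def2-SVP (with p functions on hydrogen) in a conductor-like polarizable continuum model of water that comes to 6.1 kcal/mol. It also has a reaction energy in electronic energy between the minima at the two ends of the path at B3LYP-D3(BJ)/ma-def2-SVP (with p functions on hydrogen) in a conductor-like polarizable continuum model of water that comes to 8.0 kcal/mol.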